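The first thing to read is the step as drawn: `c1c(cccc1)[C@H]([N:2](Cc1[nH]c(cn1)-c1ccccc1)CCC[CH2:5][Br:8])C>>C1C[N+:2](Cc2[nH]c(cn2)-c2ccccc2)([C@@H](c2ccccc2)C)[CH2:5]C1.[Br-:8]`. The drawing shows a cyclisation in which an amine displaces bromide from its own chain. The forecaster thought the tether of four carbons well suited to this closure. It expected few rotors to be frozen. What would the barrier have to pay for? The forecaster reasoned that the main cost would be charge separation, since a neutral molecule would become an ion pair with nothing around it. What might lighten that cost? The forecaster argued that bromide should be a good leaving group and that the amine nitrogen should be a willing nucleophile. It also reasoned that an intramolecular attack should cost less than one between separate partners. The forecaster thought the acidic hydrogen of the imidazole ring could reach toward the departing bromide and ease the growing negative charge. The two phenyl groups were expected to add further help. What might work against all this? The forecaster judged that the branched benzylic group and the imidazolylmethyl group on N2 would raise the cost of a quaternary centre. It assumed that the reactant might lose some internal contacts at the transition state. The forecaster concluded that these effects would balance at one definite figure for the barrier. And the two changing bonds? The forecaster expected a late and strongly polarised transition state, with the carbon-bromine bond well stretched and the new nitrogen-carbon bond fairly advanced. It reasoned that this new bond would remain somewhat longer than a finished one because of the ring constraint.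

Each of these claims needs a number. The neural network potential OrbMol v2 provided both energies and geometries. Values are gas-phase electronic energy, measured from the path's first minimum, except where stated.

How high is the climb? This step has a barrier that comes to 24.7 kcal/mol. The blind guess of 23.0 kcal/mol for the barrier lies 1.7 kcal/mol under the calculated value. And what is the energy balance of the closure? The computation shows a -11.6 kcal/mol reaction energy between the minima at either end, the products staying together as an ion pair. One starting conformer underlies the barrier.

Next comes the geometry. GFN2-xTB supplied the bond orders, of Wiberg's kind. What do the two changing bonds look like at the transition state? The optimised structure shows N2-C5 with a bond order of 0.30 in the transition structure and C5-Br8 with a bond order of 0.59. These values put the transition state earlier than the forecaster expected.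

Bond orders leave the distances open, so the bond being lost comes next. The reactant has a C5-Br8 length of 1.95 Å at the start of the path, and the saddle point has C5-Br8 measuring 2.45 Å in the transition state. The forecast of 2.60 Å for C5-Br8 is 0.15 Å longer than the calculated value.

What remains is the new bond of the ring. The product has an N2-C5 distance of 1.52 Å at the product end, and the saddle point has an N2-C5 distance of 2.08 Å at the transition state. The guess of 2.05 Å for N2-C5 is 0.03 Å shorter than the calculated value. The potential was built to copy ωB97M-V in def2-TZVPD.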